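How does this five-membered ring lose carbon monoxide, and how high is the barrier for that step?

Begin with the drawing, `C[C:3]1=[C:7](C2CCCC2)[O:5][C:4](=[O:9])[C:6]1=[O:1]>>C[C:3]([C:7](C1CCCC1)=[O:5])=[C:6]=[O:1].[C-:4]#[O+:9]`: a methyl group sits on C3, a cyclopentyl group sits on C7, and these two ring carbons share the double bond C3-C7. Walk around the ring from C7. It carries the ring oxygen O5, and O5 is bonded to C4. C4 bears the carbonyl oxygen O9 and is bonded to C6, which bears the carbonyl oxygen O1 and is bonded back to C3. The ring therefore holds five atoms, four carbons and one oxygen. C4 is the carbonyl carbon of a cyclic ester group, and C6 is a ketone carbon right beside it.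

Now read the right side of the arrow. One product is `[C-:4]#[O+:9]`, carbon monoxide, and its two atoms are C4 and O9. The other product is `C[C:3](=[C:6]=[O:1])[C:7](=[O:5])C1CCCC1`, an open chain. For C4 to leave, two bonds must go: O5-C4 breaks and C4-C6 breaks. No new bond forms between separate atoms, and the ring is gone on this side. In the chain, O5-C7 rises to a double bond, so C7 is now a ketone carbon carrying the cyclopentyl group. C3-C7 drops to a single bond. C6-C3 rises to a double bond, so C3, C6 and O1 make up a ketene unit, and the methyl group stays on C3. How high, then, is the saddle point between these two sides?

Energies are electronic, at B3LYP-D3(BJ)/def2-SVP; the barrier is counted from the minimum at the reactant end of the path; each number in a solvent rests on single points at the gas-phase geometries and is set against the gas phase; 0.5 kcal/mol or less counts as about the same. For this loss of carbon monoxide, the calculation finds a barrier of 32.2 kcal/mol in the gas phase. With the conductor-like model, acetonitrile raises the barrier by 3.6 kcal/mol; toluene raises it by 1.9 kcal/mol. With SMD, acetonitrile raises the barrier by 4.9 kcal/mol; toluene raises it by 3.1 kcal/mol. The two continuum models part most for acetonitrile: SMD gives a barrier 1.3 kcal/mol higher than the conductor-like model. The charges are IAO charges. The labelled atoms are the ring carbons C3, C4, C6 and C7, the ring oxygen O5 and the carbonyl oxygens O1 and O9; at them O5-C4 and C4-C6 break, O5-C7 and C6-C3 rise to double bonds, C3-C7 drops to a single bond, and C4-O9 rises to the triple bond of carbon monoxide. Signs aside, the labelled atoms bear about as much charge at the transition state as at the reactant end of the path. Of every 100 steps computed alike whose labelled atoms bear about as much charge, signs aside, at the transition state, acetonitrile in the conductor-like model lowers the barrier in 47, leaves it about the same in 35 and raises it in 18: this step is one of the 18 with the higher barrier; in SMD acetonitrile raises this step's barrier.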